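`[CuH:3]<-1(<-[C]2N(c3c(C)cc(cc3C)C)CCN2c2c(C)cc(cc2C)C)<-[CH2:1]=[CH:4]1CN(C1NCCN=1)c1c(cccc1Cl)Cl`

Around the metal first: Cu3 holds the hydrogen H3, the alkene carbons C1 and C4, and the ring carbon of a ligand. Here is the step to work through: `[CuH:3]<-1(<-[C]2N(c3c(C)cc(cc3C)C)CCN2c2c(C)cc(cc2C)C)<-[CH2:1]=[CH:4]1CN(C1NCCN=1)c1c(cccc1Cl)Cl>>[Cu:3]([CH2:1][CH2:4]CN(C1=NCCN1)c1c(cccc1Cl)Cl)<-[C]1N(c2c(C)cc(cc2C)C)CCN1c1c(cc(C)cc1C)C`. Arrows in the drawing mark ligand atoms that lend electrons to the metal, and arrows from neighbouring carbons stand together for one side-on hold. At the start Cu3 bears a dimesityl imidazolidinylidene carbene. The alkene is the reactive end of the substrate: C4 carries a methylene group tied to a nitrogen, and that nitrogen bears a dichlorophenyl ring and a second ring with nitrogens in it. Both rings ride along untouched in the drawing. As drawn, C4-H3 forms, and Cu3-H3 and Cu3-C4 break. The change drawn is an insertion of an alkene into a copper-hydrogen bond that leaves copper on the end carbon. In the final form, Cu3 holds C1 and the carbene, and C4 holds the former H3.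

Which way round does the hydrogen add across the alkene? The direction of addition was set by the drawing and not chosen by the calculation, and the direction that puts Cu3 on C4 is not covered here. Does anything else on the substrate get a turn? No other reactive group of the molecule was tried. And the spin state? The complex was taken as a singlet at all three points. Coordinates and energies stem from OrbMol v2, a neural network potential; it was trained to reproduce ωB97M-V/def2-TZVPD, and a small network, taught at that level on copper hydride insertions that leave copper on the inner carbon and on like steps at other metals, but on none that leave copper on the end carbon, corrected both geometries and energies.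

Now the shape. How far has each bond moved by the top of the barrier? Cu3-H3 is 1.56 Å in the starting form and 1.62 Å at the top of the barrier. Cu3-C4 is 2.04 Å both in the starting form and at the top of the barrier. C4-C1 moves from 1.38 Å in the starting form to 1.44 Å at the top of the barrier. C4-H3 is 1.59 Å at the top of the barrier. Bond lengths at the end are not given, as too few were checked.

Then the energies. What does the climb cost, and what does the step pay back? Gas-phase electronic energy is meant, counted from the first minimum. The path passes over a saddle point 12.3 kcal/mol above the start. One initial conformer underlies the barrier. Counted from the start, the final form is 20.1 kcal/mol lower, which leaves 32.4 kcal/mol for the reverse step. One caveat for these notes: zero-point energy is left out of the electronic energies, and a hydrogen moves in this step.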